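As drawn, the two reactions are `C[N:7]([CH2:8][CH:1]=[CH2:9])[C:3](OC(F)(F)F)=[CH2:2]>>C/[N:7]=[C:3](\OC(F)(F)F)[CH2:2][CH2:9][CH:1]=[CH2:8]` for the trifluoromethoxy member and `C[N:7]([CH2:8][CH:1]=[CH2:9])[C:3](c1ccccn1)=[CH2:2]>>C/[N:7]=[C:3](\c1ccccn1)[CH2:2][CH2:9][CH:1]=[CH2:8]` for the 2-pyridyl member. Both reactants carry a methyl group on N7, an allyl chain joined to N7 through C8, and a methylene end, C2, doubly bonded to C3. The one difference sits on C3. In the first member an oxygen bearing a trifluoromethyl group is bonded to C3; in the second, C3 carries a six-membered ring through the ring carbon next to the ring nitrogen. The drawings show that C2-C9 forms and N7-C8 breaks. C3-N7 rises to a double bond and C2-C3 drops to a single bond, while in the allyl chain C8-C1 rises to a double bond and C1-C9 drops to a single bond. C3 keeps all its partners, but it is bonded to C2, which takes the new bond, and to N7, which loses one.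

The forecaster reasoned that the reaction would be driven by electron density at C2. It thought the oxygen of the trifluoromethoxy group would still feed C2 through its lone pair despite the pull of the trifluoromethyl group. The 2-pyridyl group was thought to delocalise the pi system of the reactant and tie up the density that C2 would need. The forecaster expected the trifluoromethoxy member to have the lower barrier, and it guessed how wide the gap would be.

Unless something else is named, an energy here is an electronic energy at ωB97M-V/def2-TZVP on geometries from B3LYP-D3(BJ)/def2-SVP in the gas phase, and a barrier is counted from the reactant at its lowest located minimum. On the direction of the effect, the blind forecast that the trifluoromethoxy member would have the lower barrier holds: the barrier in electronic energy above the reactant at its lowest located minimum at ωB97M-V/def2-TZVP//B3LYP-D3(BJ)/def2-SVP in the gas phase for the 2-pyridyl member, 38.5 kcal/mol, is higher than that for the trifluoromethoxy member, 35.8 kcal/mol. The blind forecast of 3.0 kcal/mol for the gap by which the trifluoromethoxy member would lie below the other, both barriers taken in electronic energy above the reactant at its lowest located minimum at ωB97M-V/def2-TZVP//B3LYP-D3(BJ)/def2-SVP in the gas phase, came out 0.3 kcal/mol too large, which counts as a hit. With the 2-pyridyl group on C3 exchanged for the trifluoromethoxy group, the calculation has it that the barrier in electronic energy above the reactant at its lowest located minimum at ωB97M-V/def2-TZVP//B3LYP-D3(BJ)/def2-SVP in the gas phase of the trifluoromethoxy member lies 2.7 kcal/mol below that of the 2-pyridyl member.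

The next thing to look at is each transition state. The bond orders are of Wiberg's kind, in the IAO basis and the charges are IAO charges, at B3LYP-D3(BJ)/def2-SVP. The group on C3 stands next to C2, and the bond that C2 takes is the one to ask about now. In the optimised structures, C2-C9 at the transition state of the trifluoromethoxy member, 2.20 Å, is longer than that bond at the transition state of the 2-pyridyl member, 2.14 Å. For the bond that breaks and for three of the reacting atoms, the two members are about the same in the N7-C8 distance, the charge on N7, the charge on C8 and the charge on C9, all at the transition state. Within one member the two bonds can be set against each other: N7-C8 and C2-C9 are about equally far along at the transition state of the 2-pyridyl member. As for the place of the saddle point on the path, the transition state is central in both members.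

The products of the two members come next, and the reaction energy in electronic energy between the separate, relaxed molecules of the two sides at ωB97M-V/def2-TZVP//B3LYP-D3(BJ)/def2-SVP in the gas phase for the trifluoromethoxy member, -12.3 kcal/mol, is lower than that for the 2-pyridyl member, -6.6 kcal/mol. A second pair of barriers comes from the geometry calculation, where the barrier in electronic energy above the reactant at its lowest located minimum at B3LYP-D3(BJ)/def2-SVP in the gas phase for the trifluoromethoxy member, 32.4 kcal/mol, is lower than that for the 2-pyridyl member, 34.1 kcal/mol. On C2 itself, which carries the new bond, the charge on C2 at the transition state of the trifluoromethoxy member, -0.33 e, is more negative than that at the transition state of the 2-pyridyl member, -0.29 e.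

How does the charge on C2 at the transition state go with the barrier in this pair?

In this pair the lower barrier in electronic energy above the reactant at its lowest located minimum at ωB97M-V/def2-TZVP//B3LYP-D3(BJ)/def2-SVP in the gas phase goes with the more negative charge on C2 at the transition state.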